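`C/[C:3](O[CH:6]=[O:7])=[CH:4]\N`

A methyl group and the ester oxygen sit on C3, an amino group and one hydrogen sit on C4, and C6 carries one hydrogen, the ester oxygen and the doubly bonded O7: `C/[C:3](O[CH:6]=[O:7])=[CH:4]\N>>C[C@@:3]12O[C@@H:6]1[O:7][C@H:4]2N`. The steps classed with this one are steps that start from one molecule, taken from a public data set and computed anew; they share one pattern of bonds with it: a carbon-carbon bond forms, a carbon-oxygen bond forms, a carbon-carbon double bond becomes a single bond and a carbon-oxygen double bond becomes a single bond. The sorting looks at the changing bonds and at which of them share an atom, at nothing beyond in the molecule; the members hold up to 9 non-hydrogen atoms. The reactant is one open-chain molecule, a formate ester in which the unlabelled ester oxygen links the formate carbon C6 to C3, one end of the carbon-carbon double bond C3-C4. The amino group stands on the other end of that double bond. C3 and C6 lie two bonds apart along the chain, through the ester oxygen, and C4 and O7 lie four bonds apart. In this single step C3-C6 forms and C4-O7 forms. C3-C4 drops to a single bond, and C6-O7 drops to a single bond. The product is bicyclic: a three-membered ring of C3, C6 and the ester oxygen shares the new C3-C6 bond with a four-membered ring of C3, C6, O7 and C4. C3 now bears the methyl group and no hydrogen, C6 bears two oxygens and one hydrogen, and C4 bears O7, the amino group and one hydrogen. Gas phase, electronic energies, barriers from the minimum at the reactant end of the path; the geometries come from B3LYP-D3(BJ)/def2-SVP. The barrier of this step: 57.4 kcal/mol at M06-2X/def2-TZVP; 55.4 kcal/mol at ωB97M-V/def2-TZVP; the move, -2.0 kcal/mol. Among the 118 steps of its class computed alike the median move is -1.8 kcal/mol; between -2.7 kcal/mol and -0.7 kcal/mol lie eight of ten: this step lies inside that span. What carries over to a next step computed alike is the barrier at M06-2X/def2-TZVP plus the class's median, with an allowance of 1.1 kcal/mol, as an estimate of the barrier at ωB97M-V/def2-TZVP: the sum lay that near in eight of ten or more of the steps counted. For this step the sum of 57.4 kcal/mol and the median is 55.6 kcal/mol; the barrier at ωB97M-V/def2-TZVP is 55.4 kcal/mol, 0.2 kcal/mol away, within the allowance; without the median the distance is 2.0 kcal/mol. The 118 steps counted include this step.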